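`C/[N:7]=[C:4](\c1ccc(Br)cc1)[N:9]=[N+:2]=[N-:8]`

The question is which bonds change in the step below, where its transition state lies on the path, and how high its barrier is.

In the reactant, C4 carries a bromophenyl group, with the bromine on the ring carbon opposite the point of attachment. C4 is joined by a double bond to N7, and N7 bears a methyl group. C4 also carries the azide chain: N9 is bonded to C4, N2 stands in the middle with a formal positive charge, and N8 is the terminal atom with a formal negative charge. The open chain thus runs N7, C4, N9, N2, N8, and three atoms lie between N7 and N8 as drawn. The reaction is `C/[N:7]=[C:4](\c1ccc(Br)cc1)[N:9]=[N+:2]=[N-:8]>>C[n:7]1[c:4](-c2ccc(Br)cc2)[n:9][n:2][n:8]1`. The step drawn here, read from left to right, is an azide-tetrazole ring closure.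

Reactant and product hold the same atoms, so nothing enters or leaves. The product is drawn with a five-membered ring and carries no formal charges. The methyl group and the bromophenyl group stay on the atoms that held them. One bond forms, N7-N8, and it closes the ring. No bond breaks.

The remaining changes concern bond order, and here the bond orders are of Wiberg's kind, in the IAO basis. In the calculation, C4-N9 is the bond whose order goes up, while N7-C4 and N2-N8 are the bonds whose order goes down.

The structures leave the following open. Where on the path does the transition state lie? How high is the barrier? Does the path have one stage or several? And how does the product end stand against the reactant end?

What follows is electronic energy at B3LYP-D3(BJ)/def2-SVP in the gas phase wherever nothing else is named, with each barrier counted from the minimum at the reactant end of the path.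

The atoms to watch along the path are N7 and N8, the two ends of the new bond. In the calculation, 1% into the stretch of the path in which the bonds change, the electronic energy at B3LYP-D3(BJ)/def2-SVP in the gas phase stands at 9.8 kcal/mol above the minimum at the reactant end of the path; N7-N8 is 2.52 Å long (bond order 0.11).

The next thing to look for is the summit of the path. On the computed path, the transition state lies at 32% of the stretch of the path in which the bonds change. Judged by how far the bond changes have come, the transition state is early. The step has a barrier in electronic energy above the minimum at the reactant end of the path at B3LYP-D3(BJ)/def2-SVP in the gas phase that comes to 13.0 kcal/mol. Beside it stands a barrier in electronic energy above the minimum at the reactant end of the path at ωB97M-V/def2-TZVP//B3LYP-D3(BJ)/def2-SVP in the gas phase that comes to 13.8 kcal/mol. As for the number of stages, the path runs in one stage.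

What do N7 and N8 look like on the far side of the summit? Here the distance between the two atoms and the bond order of the new bond are again the things to read. Then, 48% into the stretch of the path in which the bonds change, the electronic energy at B3LYP-D3(BJ)/def2-SVP in the gas phase stands at 11.6 kcal/mol above the minimum at the reactant end of the path; N7-N8 is 2.01 Å long (bond order 0.50).

The point at 48% of that stretch is not the path's end: its energy stands 29.5 kcal/mol above the minimum at the product end of the path. The step has a reaction energy in electronic energy between the minima at the two ends of the path at B3LYP-D3(BJ)/def2-SVP in the gas phase that comes to -17.9 kcal/mol.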